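`CN(C)[C:3]([O:2][C@@H:6](OC(F)(F)F)[CH:5]=[CH2:1])=[CH2:7]`

Six atoms carry all the change in this step, and at the saddle point they close into a ring: C1, C5, C6, O2, C3 and C7. The calculation finds that six-membered ring in a boat shape. The starting material is `CN(C)[C:3]([O:2][C@@H:6](OC(F)(F)F)[CH:5]=[CH2:1])=[CH2:7]`. In it O2 links two pieces. On one side stands C3, which bears the dimethylamino group and a double bond to the methylene end C7. On the other side stands C6, which bears the trifluoromethoxy group and the vinyl group made of C5 and C1.

Reading the drawn structures forward, the two methylene ends meet and C7-C1 forms. Across the ring, O2-C6 breaks. The other four bonds of the ring change their order. C3-O2 rises to a double bond, which turns C3 into the carbon of an amide carbonyl. C6-C5 rises to a double bond, and the trifluoromethoxy group now stands on an alkene carbon. C7-C3 drops to a single bond, and C5-C1 drops to a single bond. The product is `CN(C)[C:3](=[O:2])[CH2:7][CH2:1]/[CH:5]=[CH:6]\OC(F)(F)F`, an open chain in which two methylene groups join the amide to the new alkene.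

What a chemist wants next is the height of the barrier. A word on the convention comes before any energy: barriers are counted from the reactant at its lowest located minimum; unless something else is named they are given in electronic energy, in the gas phase, at B3LYP-D3(BJ)/def2-SVP. The saddle point and the minima on both sides were optimised at that level only, and each other level is a single point on those structures. How high is the barrier at the geometry's own level? What does each of the other three levels make of it?

For the geometry's own level the result is a barrier in electronic energy above the reactant at its lowest located minimum at B3LYP-D3(BJ)/def2-SVP in the gas phase that comes to 22.1 kcal/mol. Next comes a barrier in electronic energy above the reactant at its lowest located minimum at M06-2X/def2-TZVP//B3LYP-D3(BJ)/def2-SVP in the gas phase that comes to 28.3 kcal/mol. The third level gives a barrier in electronic energy above the reactant at its lowest located minimum at PBE0-D3(BJ)/def2-TZVP//B3LYP-D3(BJ)/def2-SVP in the gas phase that comes to 23.4 kcal/mol. The fourth level returns a barrier in electronic energy above the reactant at its lowest located minimum at ωB97X-D/def2-SVP//B3LYP-D3(BJ)/def2-SVP in the gas phase that comes to 28.0 kcal/mol.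

The reaction energies are a separate matter, taken in the same order. The geometry's own level yields a -32.9 kcal/mol reaction energy in electronic energy between the separate, relaxed molecules of the two sides at B3LYP-D3(BJ)/def2-SVP in the gas phase. The second level has a -31.2 kcal/mol reaction energy in electronic energy between the separate, relaxed molecules of the two sides at M06-2X/def2-TZVP//B3LYP-D3(BJ)/def2-SVP in the gas phase. Then there is a -35.4 kcal/mol reaction energy in electronic energy between the separate, relaxed molecules of the two sides at PBE0-D3(BJ)/def2-TZVP//B3LYP-D3(BJ)/def2-SVP in the gas phase. The fourth entry is a -34.9 kcal/mol reaction energy in electronic energy between the separate, relaxed molecules of the two sides at ωB97X-D/def2-SVP//B3LYP-D3(BJ)/def2-SVP in the gas phase.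

Now the shifts of the barrier against the geometry's own level, one level at a time. In electronic energy in the gas phase, the change from B3LYP-D3(BJ)/def2-SVP to M06-2X/def2-TZVP//B3LYP-D3(BJ)/def2-SVP raises the barrier, counted from the reactant at its lowest located minimum, by 6.2 kcal/mol. In electronic energy in the gas phase, the change from B3LYP-D3(BJ)/def2-SVP to PBE0-D3(BJ)/def2-TZVP//B3LYP-D3(BJ)/def2-SVP raises the barrier, counted from the reactant at its lowest located minimum, by 1.3 kcal/mol. In electronic energy in the gas phase, the change from B3LYP-D3(BJ)/def2-SVP to ωB97X-D/def2-SVP//B3LYP-D3(BJ)/def2-SVP raises the barrier, counted from the reactant at its lowest located minimum, by 5.9 kcal/mol.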